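We begin with what the forecaster had on the board: two structures, the bonds that change, the level, the medium and the question. What it could not see was any length, any energy or any charge. The step as drawn runs `[H]/N=[CH:9]\[CH:8]=C.N[NH2:6]>>C=[CH2:8].[H]/N=[CH:9]\[NH:6]N`. Partner A is `N[NH2:6]`, which bears H6 and N6, and partner B is `[H]/N=[CH:9]\[CH:8]=C`, which bears C8 and C9. The drawings tell us that H6-C8 forms and N6-C9 forms, while N6-H6 breaks and C9-C8 breaks. The reacting atoms N6, H6, C8 and C9 form a ring of four atoms at the transition state. Let us draw a box around those four atoms and leave the rest of each molecule aside for now.

Now the forecaster's line of thought. The forecaster reasoned that the lone pair on N6 would attack the imine carbon C9. It thought the neighbouring amino group would help that attack. It expected the C9-C8 bond to weaken as N6 came in. It expected negative character to build on C8, which would then accept H6 as a proton. The forecaster judged that C8 would make a poor carbanion, and it reasoned that the proton shift would lag. The forecaster reasoned that the cost of the step would lie in cleaving a carbon-carbon bond in a four-center array, and it guessed a figure for that barrier. The forecaster thought that the bonds traded would leave the step roughly thermoneutral. It concluded that the transition state should sit near the middle, with the forming N6-C9 bond advanced and H6 roughly midway between N6 and C8. It guessed one length for N6-C9 and one for H6-C8, and it judged the position central.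

Now we turn to the calculation, and we take our time over each line. How long are the bonds at the saddle point? We begin with the two bonds that form, H6-C8 and N6-C9. We write down H6-C8 at 1.09 Å at the product end of the path for reference, and beside it H6-C8 at 1.79 Å at the transition state. The forecast of 1.40 Å for H6-C8 came out 0.39 Å too short. Next on the board we write N6-C9 at 1.37 Å at the product end of the path and, beside it, N6-C9 at 1.55 Å at the transition state. The forecast of 1.65 Å for N6-C9 came out 0.10 Å too long, which counts as a hit. The two bonds that break, N6-H6 and C9-C8, get a line each. On the first line we write N6-H6 at 1.02 Å at the reactant end of the path and N6-H6 at 1.08 Å at the transition state. On the second we write C9-C8 at 1.48 Å at the reactant end of the path and C9-C8 at 2.28 Å at the transition state.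

How far has each bond come? For that we need a common measure. Bond orders are Wiberg bond orders in the IAO basis and charges are IAO charges, at B3LYP-D3(BJ)/def2-SVP. The bond order of H6-C8 at the transition state, 0.16, is smaller than that of N6-C9, 0.81. The bond order of C9-C8 at the transition state, 0.30, is smaller than that of N6-H6, 0.68. H6-C8 has made 17% of its change in bond order at the transition state, and N6-C9 has made 68% of its change in bond order. N6-H6 has made 27% of its change in bond order, and C9-C8 has made 72% of its change in bond order. The four forming and breaking bonds have made 46% of their change in bond order on average. The blind forecast that the transition state would be central holds: this is a central transition state. Along the path the bonds change in one stage, and along the path N6-H6 and H6-C8 change together. Along the path N6-H6 lags behind N6-C9.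

Where does the charge sit on the atoms in our box? For the nitrogen we write N6 with a charge of -0.46 e at the reactant end of the path and N6 with a charge of -0.16 e at the transition state. For the carbon that receives the hydrogen we write C8 with a charge of -0.15 e at the reactant end of the path and C8 with a charge of -0.49 e at the transition state.

Which pairing of frontier orbitals lies closer? We put the levels on the board, starting with the HOMO of partner A at -6.5 eV at B3LYP-D3(BJ)/def2-SVP and the LUMO of partner B at -1.6 eV at B3LYP-D3(BJ)/def2-SVP. The gap from the HOMO of partner B to the LUMO of partner A at B3LYP-D3(BJ)/def2-SVP, 8.7 eV, is larger than the gap from the HOMO of partner A to the LUMO of partner B at B3LYP-D3(BJ)/def2-SVP, 4.9 eV.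

That leaves the question of what the step costs, and the last corner of the board is for energies. Barriers are counted from the separated molecules; unless something else is named they are given in electronic energy, in the gas phase, at ωB97M-V/def2-TZVP//B3LYP-D3(BJ)/def2-SVP. We can split the cost into what each partner pays to reach its shape at the saddle point and what the two partners get back from each other. The 11.1 kcal/mol of electronic energy to distort partner A, the 95.1 kcal/mol of electronic energy to distort partner B and the electronic interaction energy of -38.0 kcal/mol between them add up to the barrier of 68.2 kcal/mol in electronic energy above the separated molecules at B3LYP-D3(BJ)/def2-SVP in the gas phase. For the barrier itself, the calculation gives a barrier in electronic energy above the separated molecules at ωB97M-V/def2-TZVP//B3LYP-D3(BJ)/def2-SVP in the gas phase that comes to 74.0 kcal/mol. The blind forecast of 60.0 kcal/mol for the barrier in electronic energy above the separated molecules at ωB97M-V/def2-TZVP//B3LYP-D3(BJ)/def2-SVP in the gas phase came out 14.0 kcal/mol too low.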